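The diene ring of `C[C:2]1=[CH:3][CH:8]=[CH:7]C1` carries a methyl group on C2, and C2 is an atom that gains a bond. Its partner, `[O:6]=[CH:9]C(F)F`, bears a difluoromethyl group on C9, the carbonyl carbon. The reaction as drawn is `C[C:2]1=[CH:3][CH:8]=[CH:7]C1.FC(F)[CH:9]=[O:6]>>C[C@:2]12C[C@H:7]([CH:8]=[CH:3]1)[O:6][C@@H:9]2C(F)F`. C2-C9 forms and C7-O6 forms in the same step. The second member, `COC(=O)[C:2]1=[CH:3][CH:8]=[CH:7]C1`, has a methoxycarbonyl group on C2 in place of the methyl group, and the aldehyde stays as it was.

What should this change do to the barrier? The forecaster reasoned that the two fluorines left the aldehyde poor in electrons. It reasoned that anything enriching the diene would ease the addition. A methyl group on C2 would feed the diene with electrons. A methoxycarbonyl group on C2 would drain the diene, and it should also get in the way as C2 reaches for C9. The forecaster concluded that the methyl member would have the lower barrier, and it guessed a size for the gap.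

Here the level is ωB97M-V/def2-TZVP//B3LYP-D3(BJ)/def2-SVP in the gas phase, energies are told in electronic energy and a barrier is measured from the separated molecules, save where something else is named. The blind forecast that the methyl member would have the lower barrier holds: the barrier in electronic energy above the separated molecules at ωB97M-V/def2-TZVP//B3LYP-D3(BJ)/def2-SVP in the gas phase for the methyl member, 12.8 kcal/mol, is lower than that for the methoxycarbonyl member, 14.4 kcal/mol. As for the size of the gap between the two barriers, the blind forecast of 3.0 kcal/mol for the gap by which the methyl member would lie below the other, both barriers taken in electronic energy above the separated molecules at ωB97M-V/def2-TZVP//B3LYP-D3(BJ)/def2-SVP in the gas phase, came out 1.4 kcal/mol too large, which counts as a hit. Set side by side, the barrier in electronic energy above the separated molecules at ωB97M-V/def2-TZVP//B3LYP-D3(BJ)/def2-SVP in the gas phase of the methoxycarbonyl member lies 1.6 kcal/mol above that of the methyl member. For comparison, the barrier in electronic energy above the separated molecules at B3LYP-D3(BJ)/def2-SVP in the gas phase for the methoxycarbonyl member, 10.6 kcal/mol, is higher than that for the methyl member, 8.5 kcal/mol.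

What do the two transition states show at the bond next to the group? The group sits on C2. The bond to ask about is C2-C9. The optimised structures have C2-C9 at 1.99 Å at the transition state of the methyl member and C2-C9 at 2.02 Å at the transition state of the methoxycarbonyl member. The bond orders are of Wiberg's kind, in the IAO basis, at B3LYP-D3(BJ)/def2-SVP. Counted in that way, the share of its change in bond order that C2-C9 has made at the transition state of the methyl member, 51%, and that at the transition state of the methoxycarbonyl member, 51%, are about the same.

How far has the bond at the other terminus come? The share of its change in bond order that C7-O6 has made at the transition state of the methoxycarbonyl member, 42%, is larger than that at the transition state of the methyl member, 36%.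

Where does each transition state stand on its path, and where does the step end? The transition state is central in both members. At the product end, the reaction energy in electronic energy between the separate, relaxed molecules of the two sides at ωB97M-V/def2-TZVP//B3LYP-D3(BJ)/def2-SVP in the gas phase for the methoxycarbonyl member, -15.2 kcal/mol, is higher than that for the methyl member, -18.6 kcal/mol.

One distance remains. C7-O6 at the transition state of the methyl member, 2.08 Å, is longer than that bond at the transition state of the methoxycarbonyl member, 1.99 Å. Does the barrier go along with the C7-O6 distance at the transition state?

In this pair the lower barrier in electronic energy above the separated molecules at ωB97M-V/def2-TZVP//B3LYP-D3(BJ)/def2-SVP in the gas phase goes with the longer C7-O6 distance at the transition state.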